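How high is the barrier of the step `Clc1cccc([C:8](=[O:6])[SiH3:1])c1>>Clc1cccc([C:8][O:6][SiH3:1])c1`, and what does its transition state look like?

On seeing the structures, the forecaster thought that silicon should be able to bridge C8 and O6, bonded to both at once. As drawn, from left to right, this step is a 1,2-shift of silicon from carbon to oxygen in an acylsilane. In the drawn reactant, Si1 sits on C8, and C8 also carries the chlorinated aryl ring and a double bond to O6. In the drawn product, Si1 sits on O6, and C8 is bonded only to O6 and the ring. Si1-C8 breaks and Si1-O6 forms in the same step. C8-O6 drops to a single bond.

The forecaster reasoned that the affinity of silicon for oxygen should pull the shift forward. It argued that a free carbene would still lie above the closed-shell acylsilane, so that the step should run uphill. The forecaster thought that the aryl ring and the oxygen on C8 would ease the carbene by conjugation and donation. It judged that the chlorine on the ring would exert only a mild inductive pull and might slightly raise the barrier. From an uphill step the forecaster inferred a late transition state. Such a structure would have Si1-C8 stretched well beyond its normal length. Si1-O6 should be fairly short there, though still above its final value. The forecaster guessed a value for the barrier and for each of the two distances.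

Now to the calculation. Unless something else is named, an energy here is a free energy (harmonic, 1 atm) at ωB97M-V/def2-TZVP on geometries from B3LYP-D3(BJ)/def2-SVP in the gas phase, and a barrier is counted from the minimum at the reactant end of the path. For the whole step the calculation has a reaction energy of 26.2 kcal/mol in free energy (harmonic, 1 atm) between the minima at the two ends of the path at ωB97M-V/def2-TZVP//B3LYP-D3(BJ)/def2-SVP in the gas phase. The climb to the saddle point comes out as a 29.0 kcal/mol barrier in free energy (harmonic, 1 atm) above the minimum at the reactant end of the path at ωB97M-V/def2-TZVP//B3LYP-D3(BJ)/def2-SVP in the gas phase. The blind forecast of 29.0 kcal/mol for the barrier in free energy (harmonic, 1 atm) above the minimum at the reactant end of the path at ωB97M-V/def2-TZVP//B3LYP-D3(BJ)/def2-SVP in the gas phase was exactly right, which counts as a hit.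

Next comes the geometry of that saddle point. The breaking bond starts from an Si1-C8 distance of 1.95 Å at the reactant end of the path and reaches an Si1-C8 distance of 2.06 Å at the transition state. The forecast of 2.25 Å for Si1-C8 was 0.19 Å too long. The forming bond shows an Si1-O6 distance of 1.82 Å and ends with an Si1-O6 distance of 1.73 Å at the product end of the path. The blind forecast of 1.85 Å for Si1-O6 at the transition state was 0.03 Å too long, which counts as a hit.

The motion across the saddle point comes next: the optimised structure has a single imaginary frequency of 120i cm-1. Si1-C8 makes up 73% of the stretching of the two forming and breaking bonds in the imaginary mode, and Si1-O6 makes up 27% of the stretching of the two forming and breaking bonds in the imaginary mode.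

The electrons and the bonds remain. The charges are IAO charges and the bond orders are of Wiberg's kind, in the IAO basis, at B3LYP-D3(BJ)/def2-SVP. Silicon carries 0.54 e on Si1 at the reactant end of the path and 0.81 e on Si1 at the transition state. Oxygen carries -0.38 e on O6 at the reactant end of the path and -0.47 e on O6 at the transition state. The carbon atom carries 0.13 e on C8 at the reactant end of the path and 0.03 e on C8 at the transition state.

How far have the bonds come at the saddle point? The structure there has a bond order of 0.46 for Si1-O6, a bond order of 0.47 for Si1-C8 and a bond order of 1.52 for C8-O6. Si1-O6 has made 65% of its change in bond order, and Si1-C8 has made 52% of its change in bond order. The two forming and breaking bonds have made 58% of their change in bond order on average, with a synchronicity of 0.89 at the transition state. The blind forecast that the transition state would be late does not hold: this is a central transition state.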